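Here is the step, `C[N-:8][N+:1]#[C:7]C(F)(F)F.CO/[CH:9]=[CH:5]/C>>CO[C@@H:9]1[C:7](C(F)(F)F)=[N:1][N:8](C)[C@H:5]1C`, and the bonds you have to make in it are C7-C9 and N8-C5.

As drawn, from left to right, this step is a 1,3-dipolar cycloaddition of a nitrile imine to an alkene.

What are you looking at on the left? One molecule is the nitrile imine, a chain of N8, N1 and C7 with a negative formal charge on N8 and a positive one on N1. A methyl group sits on N8 and a trifluoromethyl group on C7, and C7-N1 is drawn as a triple bond. The other molecule is the alkene, with C9 double-bonded to C5; C9 carries a methoxy group, C5 carries a methyl group, and the two groups are drawn trans.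

What stands on the right? One neutral molecule, a five-membered ring with two neighbouring nitrogen atoms. Where do the new bonds go? C7-C9 joins the carbon bearing the trifluoromethyl group to the carbon bearing the methoxy group, and N8-C5 joins the methylated nitrogen to the carbon bearing the methyl group. And which bonds are gone? None goes entirely: C9-C5 drops to a single bond, and C7-N1 stands as a double bond in the product. C9 and C5 each hold one hydrogen, and the product drawing gives both a fixed configuration.

Reaction energies are differences between the separate, relaxed molecules of the two sides; all energies are electronic energies in the gas phase; the two levels differ in how the energy is computed, not in the structures: the geometries are those of B3LYP-D3(BJ)/def2-SVP. This step's reaction energy is -58.6 kcal/mol at B3LYP/def2-SVP and -66.3 kcal/mol at B3LYP-D3(BJ)/def2-SVP; that is a shift of -7.7 kcal/mol. Within the class, over 323 counted steps, the shift has a median of -7.1 kcal/mol, eight of ten from -9.2 kcal/mol to -5.6 kcal/mol; this step is among those counted and lies inside that span. Given a further step of the class, its reaction energy at B3LYP/def2-SVP less 7.1 kcal/mol stands for the one at B3LYP-D3(BJ)/def2-SVP; 2.1 kcal/mol is the margin, as far as that span reaches from the median; the margin tells how well the one level can stand in for the other in this class, not how accurate either is. For this step the rule yields -58.6 kcal/mol less 7.1 kcal/mol, that is -65.7 kcal/mol, against -66.3 kcal/mol at B3LYP-D3(BJ)/def2-SVP, a gap of 0.6 kcal/mol, inside the margin.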